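`FC(F)(F)c1ccc(-[n:1]2[n:2][n:3][c:7](C(F)(F)F)[n:8]2)cc1`

The two substituents of the reactant sit on the ring atoms that flank N8: a benzene ring, carrying a trifluoromethyl group para to its point of attachment, is bonded to N1, and a second trifluoromethyl group is bonded to C7. The reaction as drawn is `FC(F)(F)c1ccc(-[n:1]2[n:2][n:3][c:7](C(F)(F)F)[n:8]2)cc1>>FC(F)(F)c1ccc([N-:1][N+:8]#[C:7]C(F)(F)F)cc1.[N:2]#[N:3]`. As drawn, from left to right, this step is a loss of dinitrogen from a 2,5-disubstituted tetrazole to a nitrile imine. The five-membered ring of the reactant holds four nitrogen atoms and one carbon atom, linked in the sequence N1, N2, N3, C7, N8, with N8 bonded back to N1. Three of these ring atoms, N2, N3 and N8, carry no substituent, and no hydrogen atom stands on any ring atom. The drawn reactant has no formal charges. Two ring bonds break in this step: N1-N2 and C7-N3. These two bonds are the links that tie the neighbouring atoms N2 and N3 to the rest of the ring, and both lie on the side of the ring away from N8. The atoms N2 and N3 stay bonded to each other and make up the dinitrogen molecule, where N2-N3 is a triple bond. The ring is gone in the other product, and N1, N8 and C7 form an open chain with a new triple bond, C7-N8. In that chain N1 bears the negative formal charge and keeps the benzene ring, N8 bears the positive formal charge, and C7 keeps its trifluoromethyl group. No bond within the benzene ring or within either trifluoromethyl group changes.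
Barriers from the reactant at its lowest located minimum, in electronic energy, in the gas phase, on geometries optimised at B3LYP-D3(BJ)/def2-SVP. 38.8 kcal/mol at B3LYP/def2-SVP, 39.1 kcal/mol at B3LYP-D3(BJ)/def2-SVP: this step's barrier moves by +0.3 kcal/mol between the two. For that change the class's median is -0.1 kcal/mol over 171 steps computed alike; eight of ten lie between -0.6 kcal/mol and +0.2 kcal/mol; this step lies over the upper end of that span. A small median move, -0.1 kcal/mol: what counts on a next step of this class computed alike is the allowance, 0.5 kcal/mol around the barrier at B3LYP/def2-SVP with the median added: it held in eight of ten or more of these steps. For this step the sum is 38.7 kcal/mol and the barrier at B3LYP-D3(BJ)/def2-SVP 39.1 kcal/mol: 0.4 kcal/mol apart, within the allowance; the allowance is the longer of the span's two sides, so a step beyond the span's nearer end can still lie within the allowance; with nothing added the two barriers lie 0.3 kcal/mol apart; this step is itself among the 171 steps counted.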